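Which bonds have to be made and broken between the labelled atoms in `COC(=O)[C:9]1=[C:5](Cl)[CH2:1][C:8](=O)[O:3][CH2:2]1>>COC(=O)[C:9]([C:5](Cl)=[CH2:1])=[CH2:2].O=[C:8]=[O:3]`, and what molecule stands on each side?

As drawn, from left to right, this step is a retro-hetero-Diels-Alder loss of carbon dioxide from a 3,6-dihydro-2-pyranone to a diene.

Two bonds break, C1-C8 and C2-O3. Each bond that is new on the product side is a second bond between atoms already joined in the reactant: C1-C5 rises to a double bond, C9-C2 rises to a double bond and O3-C8 rises to a double bond. C5-C9 drops to a single bond. The reactant `COC(=O)[C:9]1=[C:5](Cl)[CH2:1][C:8](=O)[O:3][CH2:2]1` is a single six-membered ring with one oxygen atom in it. Around the ring, C8 bears a carbonyl oxygen and links C1 to O3, while C1 and C2 each carry two hydrogens. C5 carries the chlorine atom, and C9 carries the methyl ester group. The product side holds two separate molecules. One is carbon dioxide, `O=[C:8]=[O:3]`, built from C8, O3 and the carbonyl oxygen of C8. The other is the open-chain diene `[CH2:1]=[C:5](Cl)[C:9](=[CH2:2])C(=O)OC`, a chain of four carbons in the sequence C1, C5, C9, C2, with a methylene end at C1 and another at C2.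

Each reaction energy is taken between the separate, relaxed molecules of the two sides; both levels are run on one set of geometries, from B3LYP-D3(BJ)/def2-SVP; the energies are electronic, in the gas phase. For this step the calculation gives a reaction energy of -1.4 kcal/mol at B3LYP/def2-SVP and of 2.8 kcal/mol at B3LYP-D3(BJ)/def2-SVP: a shift of +4.2 kcal/mol; the two levels give the reaction energy opposite signs. Among the 492 steps counted for this class, shifts run from +3.6 kcal/mol to +5.9 kcal/mol in eight cases of ten, with a median of +4.3 kcal/mol; this step, one of those counted, lies inside that span. With a further step of this class in hand, the class's rule gives that step's reaction energy at B3LYP-D3(BJ)/def2-SVP as the one at B3LYP/def2-SVP plus 4.3 kcal/mol, usually to within 1.6 kcal/mol, as far as that span reaches from the median; that margin is on the change of level alone. For this step the rule yields -1.4 kcal/mol plus 4.3 kcal/mol, that is 2.9 kcal/mol; the value computed at B3LYP-D3(BJ)/def2-SVP is 2.8 kcal/mol, 0.1 kcal/mol away, inside the margin.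

How often such an estimate holds was counted on some computed cases of the class; for further cases it may hold less often.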